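For the step `CCC(=O)[N-:2][N+:1](C)=[CH2:8].CS[C:4]#[C:3]C>>CCC(=O)[N:2]1[N:1](C)[CH2:8][C:3](C)=[C:4]1SC`, how high is the barrier, and how much does that number differ between levels of theory when the structures stay the same?

Two bonds have to be made, C8-C3 and N2-C4. No bond is lost outright: C8-N1 drops to a single bond, and C3-C4, a triple bond on the left, becomes a double bond on the right.

The structures show where these changes sit. N2 carries the negative charge and the propanoyl group. N1 carries the positive charge, a methyl group and the double bond to the methylene carbon C8. C8 and N2 are thus the two ends of a three-atom unit centred on N1. In the other partner, C3 bears a methyl group and C4 a methylthio group. Each end of the three-atom unit takes one of these two carbons, so a ring of five atoms closes: N2, N1, C8, C3 and C4. The product is neutral, and the formal charges of N1 and N2 are gone.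

The step drawn here, read from left to right, is a 1,3-dipolar cycloaddition of an azomethine imine to an alkyne.

The saddle point and the minima on both sides were optimised at B3LYP-D3(BJ)/def2-SVP in the gas phase. Each of the four other levels is a single point on those structures. Two questions are open. What does going from the level of the optimisation to each other level do to the barrier? And what barrier stands at each level?

Barriers are counted from the separated molecules; unless something else is named they are given in electronic energy, in the gas phase, at B3LYP-D3(BJ)/def2-SVP.

Take the levels by their names, beginning with the one that keeps the functional and changes the basis set. In electronic energy in the gas phase, the change from B3LYP-D3(BJ)/def2-SVP to B3LYP-D3(BJ)/6-31G(d)//B3LYP-D3(BJ)/def2-SVP moves the barrier, counted from the separated molecules, by 0.8 kcal/mol, which counts as about the same. The next level has another functional on that basis set. In electronic energy in the gas phase, the change from B3LYP-D3(BJ)/def2-SVP to M06-2X/6-31G(d)//B3LYP-D3(BJ)/def2-SVP raises the barrier, counted from the separated molecules, by 4.0 kcal/mol. That second functional comes with a second basis set as well. In electronic energy in the gas phase, the change from B3LYP-D3(BJ)/def2-SVP to M06-2X/6-311+G(d,p)//B3LYP-D3(BJ)/def2-SVP raises the barrier, counted from the separated molecules, by 4.6 kcal/mol. The last level differs in both parts of its name. In electronic energy in the gas phase, the change from B3LYP-D3(BJ)/def2-SVP to ωB97X-D/def2-TZVP//B3LYP-D3(BJ)/def2-SVP raises the barrier, counted from the separated molecules, by 6.2 kcal/mol.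

Now the barriers themselves, in the same order. The optimised saddle point carries a barrier of 8.3 kcal/mol in electronic energy above the separated molecules at B3LYP-D3(BJ)/def2-SVP in the gas phase. The single point with the changed basis set returns a barrier of 7.5 kcal/mol in electronic energy above the separated molecules at B3LYP-D3(BJ)/6-31G(d)//B3LYP-D3(BJ)/def2-SVP in the gas phase. The next single point returns a barrier of 12.3 kcal/mol in electronic energy above the separated molecules at M06-2X/6-31G(d)//B3LYP-D3(BJ)/def2-SVP in the gas phase. Its partner with the second basis set brings a barrier of 12.9 kcal/mol in electronic energy above the separated molecules at M06-2X/6-311+G(d,p)//B3LYP-D3(BJ)/def2-SVP in the gas phase. The last single point gives a barrier of 14.5 kcal/mol in electronic energy above the separated molecules at ωB97X-D/def2-TZVP//B3LYP-D3(BJ)/def2-SVP in the gas phase.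

One question remains: what separates the two ends of the step, the reactants and the product, at each of these levels? The optimised minima carry a -62.3 kcal/mol reaction energy in electronic energy between the separate, relaxed molecules of the two sides at B3LYP-D3(BJ)/def2-SVP in the gas phase. The single points with the changed basis set give a -62.1 kcal/mol reaction energy in electronic energy between the separate, relaxed molecules of the two sides at B3LYP-D3(BJ)/6-31G(d)//B3LYP-D3(BJ)/def2-SVP in the gas phase. The next pair of single points gives a -64.9 kcal/mol reaction energy in electronic energy between the separate, relaxed molecules of the two sides at M06-2X/6-31G(d)//B3LYP-D3(BJ)/def2-SVP in the gas phase and a -59.7 kcal/mol reaction energy in electronic energy between the separate, relaxed molecules of the two sides at M06-2X/6-311+G(d,p)//B3LYP-D3(BJ)/def2-SVP in the gas phase. The last level gives a -59.0 kcal/mol reaction energy in electronic energy between the separate, relaxed molecules of the two sides at ωB97X-D/def2-TZVP//B3LYP-D3(BJ)/def2-SVP in the gas phase.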